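The first thought of the forecaster starts from the drawing itself: `Cl[C:5]#[N+:7][N-:6]c1ccccc1.c1cc(C[C:4]#[CH:2])co1>>Cl[c:5]1[n:7][n:6](-c2ccccc2)[c:4](Cc2ccoc2)[cH:2]1`. The step drawn here, read from left to right, is a 1,3-dipolar cycloaddition of a nitrile imine to an alkyne. Partner A is `Cl[C:5]#[N+:7][N-:6]c1ccccc1`, which bears C5, N6 and N7, and partner B is `[CH:2]#[C:4]Cc1ccoc1`, which bears C2 and C4. C5 carries the chlorine, N6 carries a phenyl group, and N7 stands between them. C4 carries a furylmethyl group and C2 carries a hydrogen. Two new bonds are drawn, C5-C2 and N6-C4, and they close a five-membered ring.

The forecaster judged the linear dipole to be a highly reactive species. It reasoned that such a species should bend only gently on the way to the transition state, and it expected the alkyne to distort little. The forecaster argued that the chlorine should keep C5 the more electrophilic terminus with the larger orbital coefficient. It expected the furylmethyl group to act as a weak donor that would raise the coefficient on C2. The same group was thought to discourage bonding at C4. The forecaster concluded that both effects should point the same way, with the C5-C2 interaction the stronger of the two. It pictured the phenyl group on N6 and the group on C4 pressing against each other, and it reasoned that this should keep the N6-C4 distance long. The forecaster guessed a transition state with a C5-C2 distance considerably shorter than the N6-C4 distance, and it pictured the alkyne still close to linear. The forecaster reasoned that the reactivity of the dipole and the open terminal carbon should give a low barrier above the separated molecules. It inferred that forming bonds this long should mark an early transition state, since the ring would still be far from the product geometry.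

Distances come first. The optimised saddle point has C5-C2 at 2.29 Å at the transition state. The forecast of 2.22 Å for C5-C2 was 0.07 Å too short, which counts as a hit. The other forming bond appears in the same structure as N6-C4 at 2.68 Å. The forecast of 2.60 Å for N6-C4 was 0.08 Å too short, which counts as a hit. For scale, the finished ring has C5-C2 at 1.42 Å at the product end of the path and N6-C4 at 1.38 Å.

The next question is how far the bonds have come, and it needs a measure: charges are IAO charges and bond orders are Wiberg bond orders in the IAO basis, at B3LYP-D3(BJ)/def2-SVP. The saddle point carries C5-C2 with a bond order of 0.22 at the transition state and N6-C4 with a bond order of 0.12. Among the inherited bonds of the two partners, the same geometry has N7-N6 with a bond order of 1.43, C5-N7 with a bond order of 1.99 and C2-C4 with a bond order of 2.66. In terms of progress, C5-C2 stands at 17% of its change in bond order, and N6-C4 stands at 10% of its change in bond order. Along the path the bonds change in one stage, and along the path C5-C2 changes before N6-C4. The two forming bonds have made 13% of their change in bond order on average at the transition state. The blind forecast that the transition state would be early holds: this is an early transition state.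

Energies come next. Barriers are counted from the separated molecules; unless something else is named they are given in electronic energy with zero-point energy, in the gas phase, at ωB97M-V/def2-TZVP//B3LYP-D3(BJ)/def2-SVP. For the cost of reaching the saddle-point geometry, the electronic distortion energy of partner A at B3LYP-D3(BJ)/def2-SVP in the gas phase, 7.1 kcal/mol, is larger than that of partner B, 3.8 kcal/mol. Against this stands an electronic interaction energy of -12.4 kcal/mol between the two distorted partners at the transition state at B3LYP-D3(BJ)/def2-SVP in the gas phase. Among the frontier orbitals of the separated partners, the gap from the HOMO of partner B to the LUMO of partner A at B3LYP-D3(BJ)/def2-SVP, 3.9 eV, is smaller than the gap from the HOMO of partner A to the LUMO of partner B at B3LYP-D3(BJ)/def2-SVP, 6.3 eV. Across the whole step the calculation gives a reaction energy of -112.1 kcal/mol in electronic energy with zero-point energy between the separate, relaxed molecules of the two sides at ωB97M-V/def2-TZVP//B3LYP-D3(BJ)/def2-SVP in the gas phase. For the climb itself, a first figure is a barrier in electronic energy with zero-point energy above the separated molecules at ωB97X-D/def2-SVP//B3LYP-D3(BJ)/def2-SVP in the gas phase that comes to 2.1 kcal/mol. The reference figure is a barrier in electronic energy with zero-point energy above the separated molecules at ωB97M-V/def2-TZVP//B3LYP-D3(BJ)/def2-SVP in the gas phase that comes to 3.7 kcal/mol. The blind forecast of 11.5 kcal/mol for the barrier in electronic energy with zero-point energy above the separated molecules at ωB97M-V/def2-TZVP//B3LYP-D3(BJ)/def2-SVP in the gas phase was 7.8 kcal/mol too high.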